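Which bonds have to be made and broken between the labelled atoms of the reaction `CC(=O)OC[c:7]1[n:1][n:2][n:3](C)[n:5]1>>CC(=O)OC[C:7]#[N+:5][N-:3]C.[N:1]#[N:2]`?

As drawn, from left to right, this step is a loss of dinitrogen from a 2,5-disubstituted tetrazole to a nitrile imine.

Bonds C7-N1 and N3-N2 have to break, and no bond forms between atoms that stand apart in the reactant. The reactant is built on a five-membered ring of one carbon and four nitrogens. Going round the ring from the carbon, the atoms run C7, N1, N2, N3, N5, and N5 is bonded back to C7. C7 is the one ring carbon, and it carries a methylene group. The oxygen on that methylene group bears an acetyl group, and the two together make up the ester group of the side chain. N3 carries a methyl group. N1, N2 and N5 carry no substituent. N5 is the one ring atom bonded to both substituted atoms, C7 and N3. N1 and N2 form the other link between those two atoms, and they are bonded to each other.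

The two bonds that break are the two ends of that link, and the ring opens at both of them. One molecule gives two. The pair N1 and N2 becomes a separate molecule of dinitrogen, `[N:1]#[N:2]`, and N2-N1 rises to a triple bond. What remains is the open chain `C[N-:3][N+:5]#[C:7]COC(C)=O`, in which C7-N5 rises to a triple bond. In this chain N5 bears a formal positive charge and N3 a formal negative charge. C7 keeps its methylene group, N3 keeps its methyl group, and the ester group takes no part in any bond change.

B3LYP-D3(BJ)/def2-SVP, gas phase, for energies, geometries and harmonic frequencies alike; in this class one molecule passes through the saddle point, and both barriers count from the reactant at its lowest located minimum. Added here is the change in zero-point energy, the energy that a molecule's vibrations keep even at absolute zero. The barrier goes from 44.4 kcal/mol in electronic energy to 40.4 kcal/mol with zero-point energy: by -4.0 kcal/mol. Four in five of 197 counted reactions of the class show a correction from -3.9 kcal/mol to -3.6 kcal/mol, median -3.7 kcal/mol. Among these reactions a correction of -3.7 kcal/mol brought the electronic barrier to the one with zero-point energy, within a margin of 0.2 kcal/mol, in at least four cases in five. For this reaction the median correction gives 40.7 kcal/mol, the computed barrier 40.4 kcal/mol: a gap of 0.3 kcal/mol, outside the margin.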